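Groups at the reacting atoms, as drawn in `[F:1][C:6][F:4].CC(C)(c1ccccc1F)[C:3]#[CH:2]>>CC(C)(c1ccccc1F)[C:3]1=[CH:2][C@@:6]1([F:1])[F:4]`: C6 carries F1 and F4 and nothing else, C2 carries one hydrogen, and C3 carries a quaternary carbon. The step drawn here, read from left to right, is an addition of a singlet carbene to an alkyne (a cyclopropene forms). The carbene is `[F:1][C:6][F:4]`, three atoms in all, with C6 neutral and two-coordinate as drawn. The alkyne is `[CH:2]#[C:3]C(C)(C)c1ccccc1F`, a terminal one, with C2 at the open end and C3 at the substituted end. No formal charge stands on either molecule. The quaternary carbon on C3 holds two methyl groups and a fluorophenyl ring, and it has no hydrogen of its own. The ring fluorine stands ortho to that quaternary carbon, four bonds away from C3, and it is no reacting atom; the benzene ring and the methyl groups look the same on both sides of the arrow. Two bonds form, C6-C2 and C6-C3, both to the same carbene carbon and both in the same step. C2-C3 is a triple bond in the alkyne and a double bond in the product. Nothing is drawn as breaking, and no atom leaves: two molecules go in and one comes out. What is new in the product `CC(C)([C:3]1=[CH:2][C:6]1([F:1])[F:4])c1ccccc1F` is a ring of three carbons, C2, C3 and C6, with the double bond inside it: C6 now bears two ring carbons beside F1 and F4, C2 keeps its hydrogen, and C3 keeps the quaternary carbon. Barriers from the separated molecules, in electronic energy, in the gas phase, on geometries optimised at B3LYP-D3(BJ)/def2-SVP. This step's barrier reads 5.1 kcal/mol at B3LYP-D3(BJ)/def2-SVP and 11.7 kcal/mol at ωB97M-V/def2-TZVP, a move by +6.6 kcal/mol. Its class, 30 steps computed alike, has a median of +6.7 kcal/mol for that change, with eight of ten from +5.7 kcal/mol to +7.3 kcal/mol: this step lies inside that span. What to allow for on a next step of this class computed alike: 1.0 kcal/mol around the barrier at B3LYP-D3(BJ)/def2-SVP with the class's median added, as in eight of ten or more of these steps. This step's own sum, 11.8 kcal/mol, misses its barrier at ωB97M-V/def2-TZVP by 0.1 kcal/mol: within the allowance; without the median added the miss is 6.6 kcal/mol; this step is one of the 30 steps counted.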